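For `[CH:1]#[N+:7][S-:9].C[CH:6]=[CH2:3]>>C[C@H:6]1[CH:1]=[N:7][S:9][CH2:3]1`, the bonds to be made are C1-C6, between the dipole's carbon and the alkene carbon bearing the methyl group, and S9-C3, between sulfur and the methylene end of the alkene. As drawn, from left to right, this step is a 1,3-dipolar cycloaddition of a nitrile sulfide to an alkene. The dipole `[CH:1]#[N+:7][S-:9]` is the parent nitrile sulfide: C1 carries one hydrogen and a triple bond to N7, N7 carries the formal positive charge, and the terminal sulfur S9 carries the formal negative charge. The alkene `[CH2:3]=[CH:6]C` is propene, with a double bond between C6, which bears the methyl group and one hydrogen, and C3, which bears two hydrogens. The product `C[C@H:6]1[CH:1]=[N:7][S:9][CH2:3]1`, free of formal charges, is a five-membered ring of C1, N7, S9, C3 and C6, drawn with one defined configuration at C6. On the alkene side, C6-C3 drops to a single bond. The triple bond C1-N7 of the dipole is drawn double in the product. Each reaction energy is taken between the separate, relaxed molecules of the two sides; the two levels differ in how the energy is computed, not in the structures: the geometries are those of B3LYP-D3(BJ)/def2-SVP; the energies are electronic, in the gas phase. At B3LYP-D3(BJ)/def2-SVP this step's reaction energy is -46.1 kcal/mol; at B3LYP-D3(BJ)/def2-TZVP it is -44.0 kcal/mol; the shift is +2.1 kcal/mol. Over 792 counted steps of this class, the median shift is +3.6 kcal/mol, with eight of ten between +2.7 kcal/mol and +4.7 kcal/mol; this step, one of those counted, lies under that span. As to a further step of the class, add 3.6 kcal/mol to the value at B3LYP-D3(BJ)/def2-SVP, and the result estimates that step's reaction energy at B3LYP-D3(BJ)/def2-TZVP, usually to within 1.1 kcal/mol, that span's farthest reach from its median; the margin tells how well the one level can stand in for the other in this class, not how accurate either is. Worked on this step, -46.1 kcal/mol plus 3.6 kcal/mol makes -42.5 kcal/mol, where B3LYP-D3(BJ)/def2-TZVP gives -44.0 kcal/mol; the difference, 1.5 kcal/mol, is outside the margin.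

How often such an estimate holds was counted on some computed cases of the class; for further cases it may hold less often.

This step's reaction energy is better taken from ωB97M-V/def2-TZVP, which on the same geometries gives -53.2 kcal/mol.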